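What can be read off the drawings before any energy is known? In `C[N+:7](C(O)O)([O-:2])[CH3:9]` the nitrogen N7 carries a formal positive charge and four substituents: the oxide oxygen O2 with its formal negative charge, the methyl carbon C9, a second methyl group and a dihydroxymethyl group. In the product `C[N:7](C(O)O)[O:2][CH3:9]` C9 is bonded to O2, and both formal charges are gone. Two bonds change: C9-O2 forms and C9-N7 breaks. The second reaction, `C=C(C)[N+:7](C)([O-:2])[CH3:9]>>C=C(C)[N:7](C)[O:2][CH3:9]`, is drawn with the same labels and the same two changing bonds. One thing is changed: the dihydroxymethyl group on N7 is replaced by an isopropenyl group. The varied group sits directly on N7, an atom that gives up a bond, and one atom away from O2.

What would such a change do to the barrier? The forecaster reasoned that N7 acquires lone pair character at the saddle point. It expected this lone pair to overlap with the double bond of the isopropenyl group, which should stabilise the saddle point against the reactant. The forecaster thought that in the reactant no such overlap would be possible. For the dihydroxymethyl group the forecaster pictured a hydroxyl hydrogen binding to O2 in the reactant, a contact that it expected to weaken at the saddle point. It also expected the group's inductive pull to destabilise the emerging electron-rich nitrogen, a mistaken premise, since such a pull stabilises an electron-rich atom. The forecaster concluded that the isopropenyl member would have the lower barrier, and it expected the gap to be a matter of a few units.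

What has to be fixed before a barrier is quoted? The convention: barriers are counted from the reactant as the data set optimised it on its own; unless something else is named they are given in electronic energy, in the gas phase, at B3LYP-D3/TZVP. The energies are the RGD1 data set's own, at B3LYP-D3/TZVP; the set assigned each saddle point to its reaction with a trained classifier and reports no path followed from any of them at a DFT level; bond orders and charges are ours, at B3LYP-D3(BJ)/def2-SVP on the data set's geometries. Which member, then: the blind forecast that the isopropenyl member would have the lower barrier holds: the barrier in electronic energy at B3LYP-D3/TZVP in the gas phase (above the reactant as the data set optimised it on its own) for the isopropenyl member, 52.4 kcal/mol, is lower than that for the dihydroxymethyl member, 72.2 kcal/mol. How wide is the separation? The calculation answers that the barrier in electronic energy at B3LYP-D3/TZVP in the gas phase (above the reactant as the data set optimised it on its own) of the isopropenyl member lies 19.8 kcal/mol below that of the dihydroxymethyl member. The blind forecast of 4.0 kcal/mol for the gap by which the isopropenyl member would lie below the other, both barriers taken in electronic energy at B3LYP-D3/TZVP in the gas phase (above the reactant as the data set optimised it on its own), came out 15.8 kcal/mol too small.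

Does the saddle point look different in the two members? To ask how far a bond has changed, a definition is needed: the bond orders are of Wiberg's kind, in the IAO basis, at B3LYP-D3(BJ)/def2-SVP on the data set's geometries. For C9-N7, the bond at the substituted atom, and for C9-O2 beside it, the computed structures show that the two members are about the same in the C9-O2 distance, the C9-N7 distance, the share of its change in bond order that C9-O2 has made and the share of its change in bond order that C9-N7 has made, all at the transition state. On its position between the two sides, the transition state is central in both members.

What remains to be asked is the energy of the product side. There, the reaction energy in electronic energy at B3LYP-D3/TZVP in the gas phase (between the molecules of the two sides, each as the data set optimised it on its own) for the isopropenyl member, -17.5 kcal/mol, is lower than that for the dihydroxymethyl member, -2.7 kcal/mol.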